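`CC(C)(C)[c:6]1[n:5][s:4][c:3](=O)[o:8]1`

Two bonds of the ring have to break, C6-O8 and S4-C3, and the drawn reaction forms no new bond. The reactant `CC(C)(C)[c:6]1[n:5][s:4][c:3](=O)[o:8]1` is a five-membered ring of C3, S4, N5, C6 and O8, with a tert-butyl group on C6 and an exocyclic oxygen on C3. Once both bonds are gone, O8 stays on C3, and the two leave as `O=[C:3]=[O:8]`. C3-O8 rises to a double bond. The other fragment is `CC(C)(C)[C:6]#[N+:5][S-:4]`, where C6-N5 is drawn as a triple bond, N5 carries a formal positive charge and S4 a formal negative one.

The saddle point of this step and the minima on both sides were optimised at B3LYP-D3(BJ)/def2-SVP, and every other level here is a single point on those geometries. How high is the barrier at the level of the geometry? What follows is electronic energy at B3LYP-D3(BJ)/def2-SVP in the gas phase wherever nothing else is named, with each barrier counted from the reactant at its lowest located minimum. For this fragmentation the calculation finds a barrier of 32.1 kcal/mol in electronic energy above the reactant at its lowest located minimum at B3LYP-D3(BJ)/def2-SVP in the gas phase.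

What do the other levels give for the same saddle point? The first single point gives a barrier of 32.1 kcal/mol in electronic energy above the reactant at its lowest located minimum at B3LYP-D3(BJ)/6-31G(d)//B3LYP-D3(BJ)/def2-SVP in the gas phase. The second brings a barrier of 31.0 kcal/mol in electronic energy above the reactant at its lowest located minimum at B3LYP-D3(BJ)/def2-TZVP//B3LYP-D3(BJ)/def2-SVP in the gas phase. The third yields a barrier of 38.5 kcal/mol in electronic energy above the reactant at its lowest located minimum at PBE0-D3(BJ)/def2-TZVP//B3LYP-D3(BJ)/def2-SVP in the gas phase.

What separates the two sides of the reaction, level by level? The level of the geometry has a 16.2 kcal/mol reaction energy in electronic energy between the separate, relaxed molecules of the two sides at B3LYP-D3(BJ)/def2-SVP in the gas phase. The first single point gives a 15.9 kcal/mol reaction energy in electronic energy between the separate, relaxed molecules of the two sides at B3LYP-D3(BJ)/6-31G(d)//B3LYP-D3(BJ)/def2-SVP in the gas phase. The second brings a 12.6 kcal/mol reaction energy in electronic energy between the separate, relaxed molecules of the two sides at B3LYP-D3(BJ)/def2-TZVP//B3LYP-D3(BJ)/def2-SVP in the gas phase. The third yields a 21.9 kcal/mol reaction energy in electronic energy between the separate, relaxed molecules of the two sides at PBE0-D3(BJ)/def2-TZVP//B3LYP-D3(BJ)/def2-SVP in the gas phase.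

How far does each of these levels stand from the level of the geometry on the barrier? Taking them in the same order, going from B3LYP-D3(BJ)/def2-SVP to B3LYP-D3(BJ)/6-31G(d)//B3LYP-D3(BJ)/def2-SVP, in electronic energy in the gas phase, moves the barrier, counted from the reactant at its lowest located minimum, by 0.1 kcal/mol, which counts as about the same. Next, going from B3LYP-D3(BJ)/def2-SVP to B3LYP-D3(BJ)/def2-TZVP//B3LYP-D3(BJ)/def2-SVP, in electronic energy in the gas phase, lowers the barrier, counted from the reactant at its lowest located minimum, by 1.1 kcal/mol. Finally, going from B3LYP-D3(BJ)/def2-SVP to PBE0-D3(BJ)/def2-TZVP//B3LYP-D3(BJ)/def2-SVP, in electronic energy in the gas phase, raises the barrier, counted from the reactant at its lowest located minimum, by 6.4 kcal/mol.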